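Which bonds have to be made and broken in `[CH3:5][OH:4].CC(C)C/[CH:7]=[N:6]/C>>[CH2:5]=[O:4].CC(C)C[CH2:7][NH:6]C`? The step drawn here, read from left to right, is an uncatalysed transfer of two hydrogens from an alcohol to an imine.

Four bonds to hydrogen answer that question. H5-C5 breaks and O4-H4 breaks, both on the alcohol side; H5-C7 forms and H4-N6 forms, both on the imine side. Read the labels and you see where each hydrogen goes: H5 passes from carbon to carbon, from C5 to C7, and H4 passes from oxygen to nitrogen, from O4 to N6. What about the two bonds between the heavy atoms? C5-O4 rises to a double bond, and C7-N6 drops to a single bond.

What are the two molecules? The alcohol is methanol, `[CH3:5][OH:4]`. Its C5 carries three hydrogens, H5 among them, and its O4 carries H4. The imine is `C/[N:6]=[CH:7]/CC(C)C`. At C7 you find one hydrogen and an isobutyl group, a methylene group leading to a carbon with two methyl groups. At N6 you find one methyl group and no hydrogen. Neither molecule has a ring, and neither has a formal charge.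

And what comes out? One product is formaldehyde, `[CH2:5]=[O:4]`, whose C5 keeps two hydrogens and has its new double bond to O4. Beside it stands the amine `C[NH:6][CH2:7]CC(C)C`: C7 now bears two hydrogens, the former H5 being the new one, and N6 bears the former H4 beside its methyl group and the chain.

Both barriers are electronic energies in the gas phase, counted from the separated molecules, on geometries from B3LYP-D3(BJ)/def2-SVP. This step's barrier is 30.3 kcal/mol at M06-2X/def2-TZVP and 30.3 kcal/mol at ωB97M-V/def2-TZVP: it moves by 0.0 kcal/mol. For that change the class's median is -0.2 kcal/mol over 92 steps computed alike; eight of ten lie between -0.6 kcal/mol and +0.2 kcal/mol; this step lies inside that span. The class's median move, -0.2 kcal/mol, is small: what counts on a next step of this class computed alike is the allowance: the barrier at M06-2X/def2-TZVP with the median added came within 0.4 kcal/mol of the barrier at ωB97M-V/def2-TZVP in eight of ten or more of these steps. For this step too the sum came within the allowance: 30.1 kcal/mol, 0.2 kcal/mol from its barrier at ωB97M-V/def2-TZVP; with nothing added the two barriers lie 0.0 kcal/mol apart; this step is one of the 92 steps counted.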